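`O=C(C(F)(F)F)[C:1]#[N+:5][S-:3].C/[N:6]=[CH:4]/CCC#N`

Which bonds have to be made, and which have to lose order, among the atoms C1, N5, S3, C4 and N6 in `O=C(C(F)(F)F)[C:1]#[N+:5][S-:3].C/[N:6]=[CH:4]/CCC#N>>C[N:6]1[C:1](C(=O)C(F)(F)F)=[N:5][S:3][C@H:4]1CCC#N`?

The step drawn here, read from left to right, is a 1,3-dipolar cycloaddition of a nitrile sulfide to an imine.

What are the two molecules on the starting side? The nitrile sulfide `O=C([C:1]#[N+:5][S-:3])C(F)(F)F` has C1 triple-bonded to N5, and S3 stands on N5. As drawn, it carries a positive formal charge on N5 and a negative formal charge on S3. The imine `C/[N:6]=[CH:4]/CCC#N` has its double bond between N6 and C4.

What sits at the reacting atoms? C1 carries a trifluoroacetyl group. A methyl group stands on N6. The chain on C4 has two methylene units and ends in a cyano group.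

Which bonds are new on the product side? C1-N6 forms, joining the carbon end of the nitrile sulfide to the imine nitrogen. S3-C4 forms, joining the sulfur end to the imine carbon.

What is gone? C1-N5 drops from a triple to a double bond, and N6-C4 drops to a single bond. Neither of these two links is lost outright. The formal charges on N5 and S3 are absent from the product as drawn.

What stands on the product side? There is one molecule, `C[N:6]1[C:1](C(=O)C(F)(F)F)=[N:5][S:3][C@H:4]1CCC#N`. It is a neutral five-membered ring of one sulfur, two nitrogen and two carbon atoms. C4 now bears four different groups and is drawn as a stereocentre.

Throughout this class two molecules become one; energies, geometries and harmonic frequencies alike come from B3LYP-D3(BJ)/def2-SVP, gas phase; the two reaction energies told here are taken between the separate, relaxed molecules of the two sides, as the product side's energy less the reactant side's. The correction of this step is +3.8 kcal/mol: its reaction energy is -47.3 kcal/mol in electronic energy and -43.5 kcal/mol with zero-point energy. Every vibration keeps some energy even at absolute zero, its zero-point energy; where two molecules join, part of their translation and rotation turns into new vibrations, which add to the product side's zero-point energy. Across all classes, over 22,029 computed steps in which two molecules become one (none larger than 28 non-hydrogen atoms), around a median of +4.5 kcal/mol, four in five of the corrections lie from +3.4 kcal/mol to +5.6 kcal/mol; without a class to go by, the estimate is the electronic reaction energy plus 4.5 kcal/mol, give or take 1.1 kcal/mol. That margin comes from the classes counted, most of them cycloadditions, and holds less often outside them. Set apart as this class, 69 counted steps show a median correction of +3.9 kcal/mol, with +3.4 kcal/mol to +4.7 kcal/mol for four in five; this step's own correction lies inside that range. The finer rule puts the reaction energy with zero-point energy of a further step of the class at its electronic reaction energy plus 3.9 kcal/mol, margin 0.8 kcal/mol, as far as that range reaches from the median; neither margin says how accurate a reaction energy is at this level: each measures the spread of the correction. Here the rule by the count of molecules yields -42.8 kcal/mol and the calculation -43.5 kcal/mol: a gap of 0.7 kcal/mol, inside that rule's margin of 1.1 kcal/mol. The class's rule yields -47.3 kcal/mol plus 3.9 kcal/mol, that is -43.4 kcal/mol, and leaves 0.1 kcal/mol to the computed -43.5 kcal/mol: inside the class's margin of 0.8 kcal/mol; here the class's rule comes nearer.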